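In `COC(=O)[C:5](=[CH2:2])[CH2:1][N+:4](C)(C)[O-:7]>>COC(=O)[C:5]([CH2:2][O:7][N:4](C)C)=[CH2:1]`, a methyl ester sits directly on C5, the inner carbon of the alkene, and the neighbouring C1 carries the nitrogen. The step drawn here, read from left to right, is a [2,3]-Meisenheimer rearrangement of an allylic amine oxide.

The reactant `[CH2:2]=[C:5]([CH2:1][N+:4](C)(C)[O-:7])C(=O)OC` has three carbon neighbours on C5: the ester carbonyl carbon, C2 across the double bond, and C1 across a single bond. C1 and C2 are both methylene carbons, with two hydrogens each. C1 is bonded to N4, which also bears two methyl groups and O7. N4 has a formal positive charge and O7 a formal negative charge, on two adjacent atoms of a molecule that is neutral overall.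

The product `[CH2:1]=[C:5]([CH2:2][O:7][N:4](C)C)C(=O)OC` has no formal charges. In this molecule, C1 is the methylene end of the double bond at C5, and C2 is joined to C5 by a single bond. C2 carries O7, and O7 is joined to N4, the nitrogen with the two methyl groups. C2-O7 is the new bond, and C1-N4 is lost. In the same step, C2-C5 drops to a single bond and C5-C1 rises to a double bond.

Each reaction energy is taken between the reactant and the product, each at its lowest located minimum; the two levels differ in how the energy is computed, not in the structures: the geometries are those of B3LYP-D3(BJ)/def2-SVP; the comparison is of electronic energies in the gas phase. This step's reaction energy is -13.7 kcal/mol at B3LYP-D3(BJ)/def2-SVP and -10.8 kcal/mol at ωB97M-V/def2-TZVP, a shift of +2.9 kcal/mol. Within the class, over 91 counted steps, the median shift is +3.3 kcal/mol, with eight of ten between +1.3 kcal/mol and +4.1 kcal/mol; this step is not among those counted; it lies inside that span. Given a further step of the class, the reaction energy at ωB97M-V/def2-TZVP is estimated as the one at B3LYP-D3(BJ)/def2-SVP plus 3.3 kcal/mol, usually to within 2.0 kcal/mol, that span's farthest reach from its median; that margin is on the change of level alone; in this class the margin exceeds half of the median shift (2.0 kcal/mol against 3.3 kcal/mol): eight of ten counted steps shift the same way, by anything from +1.3 kcal/mol to +4.1 kcal/mol, so the rule gives the direction rather than the size. Worked on this step, -13.7 kcal/mol plus 3.3 kcal/mol makes -10.4 kcal/mol, against -10.8 kcal/mol at ωB97M-V/def2-TZVP, a gap of 0.4 kcal/mol, inside the margin; if the 3.3 kcal/mol is left out, the gap comes to 2.9 kcal/mol.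

How often such an estimate holds was counted on some computed cases of the class; for further cases it may hold less often.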